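Which groups sit on the reacting atoms of `COC(=O)[C@@:9]12C[C@@H](OC(C)=O)[C@@H:2]([CH:4]=[CH:6]1)[O:5][C:8]2=O>>COC(=O)[C:9]1=[CH:6][CH:4]=[CH:2][C@H](OC(C)=O)C1.O=[C:8]=[O:5]`? C9 is a quaternary bridgehead carbon: it bears a methyl ester group and is bonded to C8, C6 and a ring methylene carbon. C2, the other bridgehead, bears one hydrogen and is bonded to O5, C4 and a ring carbon that carries an acetoxy group and one hydrogen.

The step drawn here, read from left to right, is a retro-Diels-Alder loss of carbon dioxide from the bicyclic adduct of a 2-pyrone and an alkene.

How are the two bridgeheads joined? Three bridges run between C9 and C2. One is the double bond between C6 and C4. One is the lactone bridge, in which C8 carries a carbonyl oxygen and is bound to O5. The third is the two-carbon bridge of the methylene carbon and the acetoxy-bearing carbon.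

Which bonds break? C9-C8 breaks and C2-O5 breaks. O5-C8 rises to a double bond, and C8 departs with O5 and its carbonyl oxygen as carbon dioxide.

What is new in the ring that remains? C9-C6 rises to a double bond, C4-C2 rises to a double bond, and C6-C4 drops to a single bond. The bicycle has become a single six-membered carbon ring with two conjugated double bonds. C9 now bears the ester group at one end of that diene, and C2 bears one hydrogen at the other end.

On geometries from B3LYP-D3(BJ)/def2-SVP throughout: electronic energies in the gas phase, with barriers from the reactant at its lowest located minimum.

At B3LYP-D3(BJ)/def2-SVP this step's barrier is 29.6 kcal/mol, at ωB97M-V/def2-TZVP 36.5 kcal/mol: a move by +6.9 kcal/mol.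

Eight of ten of the 244 steps of its class computed alike show a move between +6.3 kcal/mol and +7.3 kcal/mol, with a median of +6.9 kcal/mol: this step lies inside that span.

Take the barrier at B3LYP-D3(BJ)/def2-SVP of a next step computed alike and add the median of its class; the barrier at ωB97M-V/def2-TZVP should lie within 0.6 kcal/mol of that: eight of ten or more of the counted steps lay inside.

Taken as it is, this step's barrier at B3LYP-D3(BJ)/def2-SVP misses the one at ωB97M-V/def2-TZVP by 6.9 kcal/mol; the class's median added gives a sum of 36.5 kcal/mol, 0.0 kcal/mol away: within the allowance.

This step is one of the 244 steps counted.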